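Let us start with what stands on the board. The reactant `C[C:7](=O)[N@H+:3]([O-:6])[CH2:8]C` has a nitrogen, N3, that carries four things: a hydrogen, the oxide oxygen O6, the acetyl carbon C7 and the methylene carbon C8 of an ethyl group. N3 is drawn with a positive formal charge and O6 with a negative one, and the two are directly bonded. C7 bears a carbonyl oxygen and a methyl group; C8 bears a methyl group.

Now the product, `C[C:7](=O)[NH:3][O:6][CH2:8]C`. N3 keeps its hydrogen, keeps C7 and keeps O6, and both formal charges are gone. The ethyl group now sits on the oxygen. Reading the two drawings against each other, C8-N3 breaks and C8-O6 forms. The ethyl carbon moves from one atom to its direct neighbour, and N3-O6 stays in place throughout.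

The saddle point for this shift, and the minima on both sides of it, were optimised at B3LYP-D3(BJ)/def2-SVP, and every other level we look at is a single point on those geometries. Two things are open. How high is the barrier for moving C8 across? And how does that number differ when the level is changed?

We need a convention for the energies: barriers are counted from the minimum at the reactant end of the path; unless something else is named they are given in electronic energy, in the gas phase, at B3LYP-D3(BJ)/def2-SVP.

For the migration of the ethyl group we get a 51.6 kcal/mol barrier in electronic energy above the minimum at the reactant end of the path at B3LYP-D3(BJ)/def2-SVP in the gas phase. The two end points are separated by a -27.5 kcal/mol reaction energy in electronic energy between the minima at the two ends of the path at B3LYP-D3(BJ)/def2-SVP in the gas phase.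

Next we turn to the level whose name stands closest to the one we began with. That leaves us with a 51.0 kcal/mol barrier in electronic energy above the minimum at the reactant end of the path at B3LYP/def2-SVP//B3LYP-D3(BJ)/def2-SVP in the gas phase. Placing the two side by side, set against B3LYP-D3(BJ)/def2-SVP, B3LYP/def2-SVP//B3LYP-D3(BJ)/def2-SVP moves the barrier, counted from the minimum at the reactant end of the path, by 0.6 kcal/mol, which counts as about the same, both in electronic energy in the gas phase. Between the end points this level has a -28.9 kcal/mol reaction energy in electronic energy between the minima at the two ends of the path at B3LYP/def2-SVP//B3LYP-D3(BJ)/def2-SVP in the gas phase.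

The remaining level changes both parts of the name. Here the ethyl shift comes with a 54.5 kcal/mol barrier in electronic energy above the minimum at the reactant end of the path at ωB97M-V/def2-TZVP//B3LYP-D3(BJ)/def2-SVP in the gas phase, and the end points with a -23.7 kcal/mol reaction energy in electronic energy between the minima at the two ends of the path at ωB97M-V/def2-TZVP//B3LYP-D3(BJ)/def2-SVP in the gas phase. As for the barrier, set against B3LYP-D3(BJ)/def2-SVP, ωB97M-V/def2-TZVP//B3LYP-D3(BJ)/def2-SVP raises the barrier, counted from the minimum at the reactant end of the path, by 2.9 kcal/mol, both in electronic energy in the gas phase.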